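In `Brc1ccc(/[CH:1]=[CH:8]/[CH:9]=[CH:5]\[CH:2]=[CH2:3])cc1>>Brc1ccc([C@H:1]2[CH2:3][CH:2]=[CH:5][CH:9]=[CH:8]2)cc1`, the bond you have to make is C3-C1, and the five bonds of the chain between those two carbons change their order. The step drawn here, read from left to right, is a 6 pi electrocyclic ring closure.

What are you looking at on the left? An open chain of six carbons, running C1, C8, C9, C5, C2, C3, with three double bonds in alternation: C1-C8, C9-C5 and C2-C3. The single bonds C8-C9 and C5-C2 stand between them. What sits at the two ends of the chain? C1 carries one hydrogen and a para-bromophenyl group, and C3 is a methylene end with two hydrogens. The four inner carbons, C8, C9, C5 and C2, each carry one hydrogen and nothing else. How is the chain drawn? The double bond C9-C5 is cis, with C8 and C2 on the same side of it. The double bond C1-C8 is trans, with the aryl group and C9 on opposite sides.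

Now take the bonds one by one. C3-C1 is the new bond, and no bond breaks. C8-C1, C5-C9 and C3-C2 each drop to a single bond. C9-C8 and C2-C5 each rise to a double bond. The aryl ring and its carbon-bromine bond stand unchanged on both sides.

What do you have on the right? A cyclohexadiene, with a new six-membered ring of carbon. C1 now has four single bonds, bears the aryl group and its hydrogen, and is a stereocentre as drawn. C3 is now a ring methylene.

Both barriers are electronic energies in the gas phase, counted from the reactant at its lowest located minimum, on geometries from B3LYP-D3(BJ)/def2-SVP. This step's barrier reads 31.3 kcal/mol at B3LYP/def2-SVP and 28.1 kcal/mol at B3LYP-D3(BJ)/def2-SVP, a move by -3.2 kcal/mol. The 171 steps of its class computed alike show -1.5 kcal/mol in the median for that change, eight of ten between -3.3 kcal/mol and -1.0 kcal/mol: this step lies inside that span. For a next step of this class computed alike: add the class's median to the barrier at B3LYP/def2-SVP and allow for 1.8 kcal/mol: so near the sum came to the barrier at B3LYP-D3(BJ)/def2-SVP in eight of ten or more of these steps. For this step the sum is 29.8 kcal/mol and the barrier at B3LYP-D3(BJ)/def2-SVP 28.1 kcal/mol: 1.7 kcal/mol apart, within the allowance.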